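The reactant `COC(=O)C[N@@+:5](C)([CH2:4][C:2]#[CH:7])[O-:3]` has four substituents on its positively charged nitrogen N5: the negatively charged oxygen O3, a methyl group, a methylene bearing the methyl ester, and the methylene C4, which is joined to the alkyne carbon C2. The alkyne ends in C7, a terminal carbon that carries one hydrogen. The product is `COC(=O)C[N:5](C)[O:3][CH:7]=[C:2]=[CH2:4]`. The step drawn here, read from left to right, is a [2,3] shift of propargylamine N-oxides to O-allenyl hydroxylamines. Between these two structures the C7-O3 bond forms and the C4-N5 bond breaks. The C2-C4 bond rises to a double bond, and the C7-C2 triple bond drops to a double bond. C2 is the middle carbon of the allene in the product, with C7 bearing O3 and one hydrogen, and C4 a terminal methylene with two hydrogens. N5 in the product is a neutral amine nitrogen with three substituents: O3, the methyl group and the ester-bearing methylene. O3 is neutral as well, with two single bonds, to N5 and to C7. One level serves throughout, B3LYP-D3(BJ)/def2-SVP, and the energies are electronic; every barrier is taken from the reactant at its lowest located minimum; nothing was optimised in a solvent model: the gas-phase geometries are kept, and the energy in such a model is computed on them as they are. This step has a barrier of 15.8 kcal/mol in the gas phase and one of 18.4 kcal/mol in a conductor-like polarizable continuum model of acetonitrile, a shift of +2.6 kcal/mol with the change of medium. Among the steps counted for the class, 36 in all, this change of medium moves the barrier by +2.7 kcal/mol in the median; +1.8 kcal/mol to +4.4 kcal/mol covers eight of ten steps; this step, itself counted, lies within that span. Turning to a further step of this class, add 2.7 kcal/mol to the value in the gas phase, and the result estimates that step's barrier in the conductor-like model of acetonitrile; that estimate has a margin of 1.7 kcal/mol (so far does the span reach from its median); what the margin covers is the shift's spread among the counted steps, not a model's error; the margin of this class is larger than half of its median shift (1.7 kcal/mol against 2.7 kcal/mol): in eight of ten counted steps the barrier shifts the same way, by +1.8 kcal/mol at one end and +4.4 kcal/mol at the other, so the class gives the direction and not the size. For the step at hand, 15.8 kcal/mol plus 2.7 kcal/mol gives 18.5 kcal/mol, while the conductor-like model of acetonitrile gives 18.4 kcal/mol, a distance of 0.1 kcal/mol, inside the margin; without the 2.7 kcal/mol of the rule the gap is 2.6 kcal/mol. This step's gas-phase barrier is better taken from ωB97M-V/def2-TZVP, which on the same geometries gives 24.6 kcal/mol.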